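In `C1CC12[CH:9]=[CH:6][CH:7]=[CH:3]2.CCOC[CH:4]=[O:8]>>CCOC[C@@H:4]1[C@@H:9]2C3(CC3)[C@@H:3]([CH:7]=[CH:6]2)[O:8]1`, C9-C4 and C3-O8 form, C9-C6, C7-C3 and C4-O8 each drop to a single bond, and C6-C7 rises to a double bond. The step drawn here, read from left to right, is a hetero-Diels-Alder reaction of a diene with a heterodienophile. Partner A is `[CH:6]1=[CH:9]C2([CH:3]=[CH:7]1)CC2`, which bears C3, C6, C7 and C9, and partner B is `CCOC[CH:4]=[O:8]`, which bears C4 and O8. In partner A, C3 and C9 are the two ends of the diene; each carries one hydrogen and is bonded to the spiro carbon shared with the three-membered ring. In partner B, C4 and O8 are the two ends of the carbonyl group, and C4 carries one hydrogen and an ethoxymethyl group. The new bonds thus join C9 to the carbonyl carbon and C3 to the carbonyl oxygen. Several questions are open. How long are the two new bonds at the saddle point, and has each come equally far? Which partner gives electrons to the other? How high is the barrier, and where does the step end?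

At the transition state the reacting atoms form a ring of six atoms, and its shape is exo. The optimised structure has C9-C4 at 1.94 Å and C3-O8 at 2.10 Å at the transition state. Against that stand C9-C4 measuring 1.57 Å at the product end of the path and C3-O8 measuring 1.46 Å. By bond order is meant the Wiberg bond order in the IAO basis, by charge the IAO charge, at B3LYP-D3(BJ)/def2-SVP. Which of the two new bonds has come further? At the transition state, C9-C4 is further along than C3-O8. C9-C4 has made 56% of its change in bond order at the transition state, and C3-O8 has made 37% of its change in bond order. Where does this point lie between the two ends of the path? Along the path the bonds change in one stage, and the saddle point is central.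

Which way does charge flow? Partner A has given up 0.28 e of charge at the transition state, and partner B has taken up 0.28 e of charge at the transition state. Which pairing of frontier orbitals has the narrower gap? The gap from the HOMO of partner A to the LUMO of partner B at B3LYP-D3(BJ)/def2-SVP, 4.9 eV, is smaller than the gap from the HOMO of partner B to the LUMO of partner A at B3LYP-D3(BJ)/def2-SVP, 6.5 eV.

Now the height of the barrier. Unless something else is named, an energy here is a free energy (low modes after Grimme, 1 M) at ωB97M-V/def2-TZVP on geometries from B3LYP-D3(BJ)/def2-SVP in the gas phase and a barrier is counted from the separated molecules. The calculation gives a 37.5 kcal/mol barrier above the separated molecules, in free energy (low modes after Grimme, 1 M) at ωB97M-V/def2-TZVP//B3LYP-D3(BJ)/def2-SVP in the gas phase. What does it cost to bend each partner into shape? The 24.5 kcal/mol of electronic energy to distort partner A, the 20.1 kcal/mol of electronic energy to distort partner B and the electronic interaction energy of -26.1 kcal/mol between them add up to the barrier of 18.5 kcal/mol in electronic energy above the separated molecules at B3LYP-D3(BJ)/def2-SVP in the gas phase. Where does the step end? Its balance is a reaction energy of 8.8 kcal/mol between the separate, relaxed molecules of the two sides, in free energy (low modes after Grimme, 1 M) at ωB97M-V/def2-TZVP//B3LYP-D3(BJ)/def2-SVP in the gas phase.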